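`O=[C:2]=[C:5](F)F.CC[C:3]#[C:8]C(C)(C)C`

Two new bonds have to be made, C5-C3 and C2-C8, in `O=[C:2]=[C:5](F)F.CC[C:3]#[C:8]C(C)(C)C>>CC[C:3]1=[C:8](C(C)(C)C)[C:2](=O)[C:5]1(F)F`. Nothing is broken outright, yet C5-C2 drops to a single bond and C8-C3 drops to a double bond. As drawn, from left to right, this step is a [2+2] cycloaddition of a ketene with an alkyne to a cyclobutenone. Partner A is `O=[C:2]=[C:5](F)F`, which bears C2 and C5, and partner B is `CC[C:3]#[C:8]C(C)(C)C`, which bears C3 and C8.

Before anything else, look at what sits on each reacting carbon. C2 carries the oxygen and C5 carries both fluorines. C3 carries an ethyl group and C8 carries a tert-butyl group. The drawing also fixes which end meets which: the carbon with the oxygen binds the carbon with the tert-butyl group, and the carbon with the two fluorines binds the carbon with the ethyl group. Each partner brings two carbons, so the product is a four-membered ring of carbons with one carbon-oxygen double bond hanging off it.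

That leaves several things open. Which partner hands electrons to the other? Do C5-C3 and C2-C8 grow in step, or does one of them come first? How high is the climb, and where does the step end?

Take the electrons to begin with, and compare the two possible orbital pairings. The gap from the HOMO of partner A to the LUMO of partner B at B3LYP-D3(BJ)/def2-SVP, 7.8 eV, is larger than the gap from the HOMO of partner B to the LUMO of partner A at B3LYP-D3(BJ)/def2-SVP, 4.0 eV. In what follows, by bond order is meant the Wiberg bond order in the IAO basis, by charge the IAO charge, at B3LYP-D3(BJ)/def2-SVP. At the saddle point, partner B has given up 0.28 e of charge at the transition state.

Now the geometry of that saddle point. The optimised structure has C5-C3 at 2.74 Å and C2-C8 at 1.97 Å at the transition state. The finished ring has a C5-C3 distance of 1.52 Å at the product end of the path and a C2-C8 distance of 1.50 Å.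

How far has each new bond come? C2-C8 has covered 31% of the way to its product bond order at the transition state, while C5-C3 has covered 6% of the way to its product bond order. Next, turn to the two old bonds, drawn double and triple in the partners. The saddle point has a C5-C2 bond order of 1.50 and a C8-C3 bond order of 2.39. As for the sequence, along the path C2-C8 changes before C5-C3. The path has a single stage, and this is an early transition state.

Only now comes the height of the climb. Unless something else is named, an energy here is an electronic energy at ωB97M-V/def2-TZVP on geometries from B3LYP-D3(BJ)/def2-SVP in the gas phase and a barrier is counted from the complex of the two partners. The calculation gives a barrier that comes to 5.6 kcal/mol in electronic energy above the complex of the two partners at ωB97M-V/def2-TZVP//B3LYP-D3(BJ)/def2-SVP in the gas phase.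

Anyone planning this reaction will ask about the solvent next. The barrier, counted from the complex of the two partners, falls by 1.6 kcal/mol on the way from the gas phase into the SMD (solvation model based on density) continuum model of toluene, at B3LYP-D3(BJ)/def2-SVP, in electronic energy. The barrier, counted from the complex of the two partners, falls by 2.8 kcal/mol on the way from the gas phase into the SMD (solvation model based on density) continuum model of acetonitrile, at B3LYP-D3(BJ)/def2-SVP, in electronic energy.

Where does the step end? The path closes at the ring with a reaction energy that comes to -68.4 kcal/mol in electronic energy between the minima at the two ends of the path at ωB97M-V/def2-TZVP//B3LYP-D3(BJ)/def2-SVP in the gas phase.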